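Which groups sit on or next to the reacting atoms? They stand in the reaction as drawn: `C/C(c1ccncc1)=[C:1]1\[CH2:3][C:6](=O)[O:7]1>>CC(c1ccncc1)=[C:1]=[O:7].O=[C:6]=[CH2:3]`. As drawn, from left to right, this step is a [2+2] cycloreversion of a 4-alkylidene beta-lactone to two ketenes.

What is the molecule on the left? Its four-membered ring runs from C1 through C3, C6 and O7 back to C1. C3 is a methylene carbon with two hydrogens and nothing else beyond the ring. C6 is the carbonyl carbon of the lactone and bears the carbonyl oxygen. O7 is the ring oxygen, bonded to both C6 and C1. C1 has no hydrogen; it carries a double bond out of the ring to a carbon that bears a methyl group and a pyridine ring, joined at the position opposite the pyridine nitrogen. Both of these groups stand one atom away from C1, and neither stands on an atom of the ring.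

Which bonds change? Two bonds break: C3-C1 and C6-O7. They are opposite edges of the ring, so the ring comes apart into two pairs of atoms, C1 with O7 and C3 with C6. C3-C6 rises to a double bond, and O7-C1 rises to a double bond.

What do the two pairs become? The pair C1 and O7 is `CC(=[C:1]=[O:7])c1ccncc1`: C1 now bears two double bonds, one to O7 and one to the carbon with the methyl group and the pyridine ring. The pair C3 and C6 is `[CH2:3]=[C:6]=O`: C6 bears two double bonds, one to C3 and one to its carbonyl oxygen, and C3 is a methylene end with its two hydrogens.

Gas phase, electronic energies, barriers from the reactant at its lowest located minimum; the geometries come from B3LYP-D3(BJ)/def2-SVP. This step's barrier is 47.6 kcal/mol at B3LYP/def2-SVP and 46.5 kcal/mol at B3LYP-D3(BJ)/def2-SVP: it moves by -1.1 kcal/mol. That move has a median of -1.3 kcal/mol in its class (42 steps computed alike) and runs from -1.9 kcal/mol to -1.0 kcal/mol in eight of ten: this step lies inside that span. The barrier at B3LYP/def2-SVP with the class's median added came within 0.6 kcal/mol of the barrier at B3LYP-D3(BJ)/def2-SVP in eight of ten or more of these steps: allow for as much on a next step of the class. For this step the sum is 46.3 kcal/mol and the barrier at B3LYP-D3(BJ)/def2-SVP 46.5 kcal/mol: 0.2 kcal/mol apart, within the allowance; with nothing added the two barriers lie 1.1 kcal/mol apart; this step is itself among the 42 steps counted.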